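What sits on and next to the reacting atoms in `C[C:3]#[N+:6][S-:9].CC[C:1](C=O)=[CH2:2]>>CC[C@:1]1(C=O)[S:9][N:6]=[C:3](C)[CH2:2]1`? As drawn, from left to right, this step is a 1,3-dipolar cycloaddition of a nitrile sulfide to an alkene.

Which atoms of the nitrile sulfide `C[C:3]#[N+:6][S-:9]` take part? It is a chain of three heavy atoms. C3 carries a methyl group and is triple-bonded to N6, and N6 is bonded to S9, which bears nothing further. As drawn, N6 has a formal positive charge and S9 a formal negative one. C3 and S9 are the two ends of this chain.

What does the alkene `[CH2:2]=[C:1](C=O)CC` bring? Its double bond joins C2, a methylene end, to C1, which carries an ethyl group and a formyl group.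

Which bonds change? C3-C2 forms, and S9-C1 forms. C2-C1 drops to a single bond. C3-N6, triple as drawn in the reactant, is double in the product.

What is the product? `CC[C@@:1]1(C=O)[CH2:2][C:3](C)=[N:6][S:9]1` is a five-membered ring with no formal charge on N6 or S9. C1 in it is a stereocentre, bonded to S9, C2, the ethyl group and the formyl group.

Every structure stays as optimised in the gas phase; a solvent model changes the energy alone; a barrier is counted from the separated molecules; all barriers rest on electronic energies from B3LYP-D3(BJ)/def2-SVP. For this step a barrier of 2.2 kcal/mol in the gas phase stands beside one of 3.5 kcal/mol in a conductor-like polarizable continuum model of toluene; the shift with the change of medium is +1.3 kcal/mol. With 570 steps of this class counted, the median of the shifts is +1.4 kcal/mol, and +0.9 kcal/mol to +2.3 kcal/mol is the span of eight in ten; this step is one of the counted; it lies within that span. If a further step of this class is in question, the class's rule gives that step's barrier in the conductor-like model of toluene as the one in the gas phase plus 1.4 kcal/mol; the margin on that is 0.9 kcal/mol, the farthest that the span runs from its median; the margin is on the shift alone, not on how true the continuum model is; the margin of this class is larger than half of its median shift (0.9 kcal/mol against 1.4 kcal/mol): in eight of ten counted steps the barrier shifts the same way, by +0.9 kcal/mol at one end and +2.3 kcal/mol at the other. With this step's own numbers the rule reads 2.2 kcal/mol plus 1.4 kcal/mol, or 3.6 kcal/mol, beside 3.5 kcal/mol computed in the conductor-like model of toluene, a distance of 0.1 kcal/mol, inside the margin; the barrier in the gas phase, left as it is, lies 1.3 kcal/mol from the value computed in the conductor-like model of toluene.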